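In `[CH3:3][OH:1].C1COC(C[CH:5]=[O:9])O1>>[CH2:3]=[O:1].C1COC(C[CH2:5][OH:9])O1`, the reacting atoms on the left are those of a hydroxyl group on C3 and of an aldehyde group, C5 and O9, attached to a methylene group. The step drawn here, read from left to right, is an uncatalysed transfer of two hydrogens from an alcohol to a carbonyl group. In methanol, `[CH3:3][OH:1]`, O1 bears H1, and C3 bears three hydrogens, H3 among them. The other reactant, `[O:9]=[CH:5]CC1OCCO1`, has one hydrogen on C5. Its methylene group joins C5 to a ring carbon that bears one hydrogen and two oxygens; the ring is five-membered, and a two-carbon bridge links those oxygens. H3 leaves C3 and passes to C5: H3-C3 breaks and H3-C5 forms. H1 leaves O1 and passes to O9: O1-H1 breaks and H1-O9 forms. C3-O1 rises to a double bond, and the product `[CH2:3]=[O:1]` is formaldehyde. C5-O9 drops to a single bond, and the product `[OH:9][CH2:5]CC1OCCO1` is an alcohol in which C5 bears the former H3 and O9 bears the former H1. Every barrier here is an electronic energy at B3LYP-D3(BJ)/def2-SVP; a solvent model enters by single points alone, on the geometries optimised in the gas phase; as its zero a barrier has the separated molecules. For this step the calculation gives a barrier of 19.8 kcal/mol in the gas phase and of 21.3 kcal/mol in a conductor-like polarizable continuum model of toluene: a change of +1.5 kcal/mol. In the class as counted, 249 steps, a median shift of +1.4 kcal/mol is found, and a span of +1.0 kcal/mol to +1.7 kcal/mol for eight of ten; this step belongs to those counted and lies within that span. Where a further step of this class comes in, add 1.4 kcal/mol to its barrier in the gas phase to estimate the one in the conductor-like model of toluene, in most cases within 0.4 kcal/mol, the span's greatest distance from the median; the margin tells how well the one medium's barrier can stand in for the other's, nothing on the continuum model's accuracy. Carried out on this step, the rule gives 19.8 kcal/mol plus 1.4 kcal/mol, that is 21.2 kcal/mol, beside 21.3 kcal/mol computed in the conductor-like model of toluene; the gap, 0.1 kcal/mol, lies inside the margin; the barrier in the gas phase, left as it is, lies 1.5 kcal/mol from the value computed in the conductor-like model of toluene.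

How often such an estimate holds was counted on some computed cases of the class; for further cases it may hold less often.

With the geometries unchanged, a better level, ωB97M-V/def2-TZVP, gives this step a gas-phase barrier of 29.3 kcal/mol.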